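Notes for later: one saddle point, several honest barriers.

The reaction as drawn: `CS(=O)(=O)[N:8]=[N+:9]=[N-:6].O=C1NC(=O)[CH:1]=[CH:4]1>>CS(=O)(=O)[N:8]1[N:9]=[N:6][C@@H:1]2C(=O)NC(=O)[C@H:4]12`. N8 is the azide nitrogen that carries the methylsulfonyl group, N9 is the central nitrogen, and N6 is the terminal one, with no substituent. C1 and C4 are the two alkene carbons of a five-membered ring. Each bears one hydrogen and sits next to a carbonyl carbon, and the two carbonyl groups are joined through the ring nitrogen. Two bonds form, N8-C4 and N6-C1, and a new five-membered ring closes through N8, N9, N6, C1 and C4. C4-C1 drops to a single bond, and so does N8-N9.

The step drawn here, read from left to right, is a 1,3-dipolar cycloaddition of an azide to an alkene.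

How high is the climb to the saddle point? Which kind of energy does that number belong to, and from which zero is it counted? Each choice needs to stay attached to its number.

The setting, unless another is named: electronic energy, ωB97M-V/def2-TZVP//B3LYP-D3(BJ)/def2-SVP, the gas phase, with a barrier measured from the separated molecules. The bare electronic energy is the base case, and here the step has a 19.1 kcal/mol barrier above the separated molecules, in electronic energy at ωB97M-V/def2-TZVP//B3LYP-D3(BJ)/def2-SVP in the gas phase.

Now go through the kinds of energy one at a time. With zero-point energy included, the step has a 20.2 kcal/mol barrier above the separated molecules, in electronic energy with zero-point energy at ωB97M-V/def2-TZVP//B3LYP-D3(BJ)/def2-SVP in the gas phase. Enthalpy comes next: the barrier, counted from the separated molecules, moves by 0.5 kcal/mol when enthalpy takes the place of electronic energy at B3LYP-D3(BJ)/def2-SVP in the gas phase: the two values count as about the same.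

The next quantity is the one that enters the rate constant of transition-state theory: the difference between the transition state and the starting point.

With the harmonic treatment, the step has a 33.8 kcal/mol barrier above the separated molecules, in free energy (harmonic, 1 atm) at ωB97M-V/def2-TZVP//B3LYP-D3(BJ)/def2-SVP in the gas phase. As a shift, the barrier, counted from the separated molecules, rises by 14.7 kcal/mol when free energy (harmonic, 1 atm) takes the place of electronic energy at B3LYP-D3(BJ)/def2-SVP in the gas phase. The low modes get their own treatment, and the step then shows a 34.0 kcal/mol barrier above the separated molecules, in free energy (low modes after Grimme, 1 atm) at ωB97M-V/def2-TZVP//B3LYP-D3(BJ)/def2-SVP in the gas phase.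

The standard state is the last switch. The low-mode treatment now comes to a 32.1 kcal/mol barrier above the separated molecules, in free energy (low modes after Grimme, 1 M) at ωB97M-V/def2-TZVP//B3LYP-D3(BJ)/def2-SVP in the gas phase. The harmonic treatment at that standard state shows a 31.9 kcal/mol barrier above the separated molecules, in free energy (harmonic, 1 M) at ωB97M-V/def2-TZVP//B3LYP-D3(BJ)/def2-SVP in the gas phase.

Next, the zero. Two partners offer two candidates: the separated molecules and the complex that they form. Counted from the complex, the step has a 27.4 kcal/mol barrier above the complex of the two partners, in electronic energy at ωB97M-V/def2-TZVP//B3LYP-D3(BJ)/def2-SVP in the gas phase. The low-mode free energy from that same complex comes to a 29.3 kcal/mol barrier above the complex of the two partners, in free energy (low modes after Grimme, 1 atm) at ωB97M-V/def2-TZVP//B3LYP-D3(BJ)/def2-SVP in the gas phase.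

How far apart do the two zeros lie? Counted from the complex of the two partners the barrier in electronic energy at B3LYP-D3(BJ)/def2-SVP in the gas phase is 13.7 kcal/mol higher than counted from the separated molecules. Keep basis-set superposition in mind: with a double-zeta basis, partners that sit close use each other's basis functions, so the complex and the saddle point both come out a few kcal/mol too low relative to the separated molecules.

Where does the step lead?

The path shows a reaction energy that comes to -7.2 kcal/mol between the minima at the two ends of the path, in electronic energy at B3LYP-D3(BJ)/def2-SVP in the gas phase.

The step has a reaction energy that comes to -12.5 kcal/mol between the minima at the two ends of the path, in electronic energy at ωB97M-V/def2-TZVP//B3LYP-D3(BJ)/def2-SVP in the gas phase.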